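`CC(=O)O[C@:9]1(C)[CH2:2][CH:3]=[N:6]1>>CC(=O)O/[C:9](C)=[N:6]/[CH:3]=[CH2:2]`

`C[C@@:9]1(c2ccc(C#N)cc2)[CH2:2][CH:3]=[N:6]1>>C/[C:9](c1ccc(C#N)cc1)=[N:6]\[CH:3]=[CH2:2]`

One class holds both reactions shown: taken from left to right as drawn, either one is a four-electron ring opening of a 1-azetine.

Same in both: the left-hand side is an azetine, a four-membered ring with one nitrogen and one carbon-nitrogen double bond, and the right-hand side is an open chain. Round the ring, for the acetoxy member and the 4-cyanophenyl member alike: C2 is the methylene carbon, bonded to C3 and C9; C3 carries one hydrogen and the double bond to N6; N6 is singly bonded to C9; C9 carries a methyl group and the varied group.

Right-hand side, again for both: C2-C9 breaks, the one bond that is gone, so the ring is open. C2-C3 rises to a double bond, a terminal vinyl end on N6. C3-N6 drops to a single bond. N6-C9 rises to a double bond.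

The one changed group: the acetoxy member has an acetoxy group on C9, attached through its ester oxygen; the 4-cyanophenyl member has a 4-cyanophenyl group there, attached through a ring carbon. On both sides of each reaction that group stands directly on C9, an atom whose bonds change.

The level B3LYP-D3(BJ)/def2-SVP and electronic energy are common to the four reaction energies; for both members the reaction energy is taken between the reactant and the product, each at its lowest located minimum, right-hand side less left-hand side; which member has the lower, that is the more negative, reaction energy is said only for differences above 1.0 kcal/mol; the four numbers rest on the structures optimised in the gas phase.

In the gas phase the reaction energy of the acetoxy member is -10.4 kcal/mol and that of the 4-cyanophenyl member -12.1 kcal/mol, so that the 4-cyanophenyl member lies 1.7 kcal/mol lower.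

The acetoxy member has a reaction energy of -10.2 kcal/mol in a conductor-like polarizable continuum model of toluene, the 4-cyanophenyl member one of -11.7 kcal/mol: a difference of 1.5 kcal/mol, and the 4-cyanophenyl member lies lower.

The difference, the 4-cyanophenyl member's reaction energy less the acetoxy member's, is itself a reaction energy: that of a formal exchange, the 4-cyanophenyl member's reaction run forwards and the acetoxy member's run backwards.

The step from the gas phase to the conductor-like model of toluene changes the reaction energy of the acetoxy member by +0.2 kcal/mol and that of the 4-cyanophenyl member by +0.4 kcal/mol: the difference goes from -1.7 kcal/mol to -1.5 kcal/mol, a change of 0.2 kcal/mol.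

From 264 reactions of this class 313 pairs were formed and counted: 0.2 kcal/mol is the median size of a difference's change, 0.5 kcal/mol that of a reaction energy's shift; in eight pairs out of ten the change is 0.5 kcal/mol or less; a lower member can be named in the gas phase in 232 pairs: in the conductor-like model of toluene the same member is lower in 225, the other in none, and the call is too close in 7; this pair was itself counted.

For a pair of the class that was not counted, the difference in the gas phase serves as the estimate in the conductor-like model of toluene, to within 0.5 kcal/mol eight times out of ten; in 225 of the 232 ranked pairs the lower member stays the same; for a single reaction energy the median shift is 0.5 kcal/mol, two times the difference's 0.2 kcal/mol or more; whether the continuum model is right in itself, these counts do not say.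

This pair: a change of 0.2 kcal/mol in the difference, within the 0.5 kcal/mol that covers eight pairs in ten; the ranking is the same both times: the 4-cyanophenyl member lies lower in the gas phase and in the conductor-like model of toluene.

How often such an estimate holds was counted on some computed cases of the class; for further cases it may hold less often.

With the geometries unchanged, a better level, ωB97M-V/def2-TZVP, gives gas-phase reaction energies of -4.7 kcal/mol for the acetoxy member and -4.8 kcal/mol for the 4-cyanophenyl member. By those values the two reaction energies are too close to rank. In toluene, by the same solvent shifts as above, they become -4.5 kcal/mol for the acetoxy member and -4.4 kcal/mol for the 4-cyanophenyl member, so there the two reaction energies are too close to rank.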